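`CN(C)C(=O)[CH:6]=[N+:4]=[N-:8].C[C:7]1=[CH:5]C1`

Five atoms, C6, N4, N8, C5 and C7, make up the ring in which the bonds change in `CN(C)C(=O)[CH:6]=[N+:4]=[N-:8].C[C:7]1=[CH:5]C1>>CN(C)C(=O)[C@@H:6]1[N:4]=[N:8][C@@H:5]2C[C@:7]12C`. As drawn, from left to right, this step is a 1,3-dipolar cycloaddition of a diazo compound to an alkene. Two molecules stand on the left. One is a diazo compound: C6 carries one hydrogen and a dimethylamide group, attached through its carbonyl carbon, and a chain runs from C6 through N4, with a formal plus charge, to N8, with a formal minus charge. The other is methylcyclopropene, a three-membered carbon ring in which a double bond joins C7 and C5. C7 carries the methyl group and C5 carries one hydrogen. One molecule stands on the right, with no formal charges. Its five-membered ring holds N4 and N8 as a nitrogen-nitrogen double bond and shares C5 and C7 with the three-membered ring. Two bonds are new. C6-C7 forms between the diazo carbon and the ring carbon with the methyl group, and N8-C5 forms between the end nitrogen and the ring carbon with the hydrogen. C6-N4 drops to a single bond, and C7-C5 drops to a single bond. The formal charges on N4 and N8 are gone. C6, C5 and C7 are stereocentres in the product, each drawn with a defined configuration. Both reaction energies are taken between the separate, relaxed molecules of the two sides, the reactant side's energy being taken off the product side's; energies, geometries and harmonic frequencies alike come from B3LYP-D3(BJ)/def2-SVP, gas phase; the class is one in which two molecules become one. A correction of +5.4 kcal/mol leads from this step's reaction energy of -53.1 kcal/mol in electronic energy to -47.7 kcal/mol with zero-point energy. Joining two molecules into one turns part of their free motion into vibrations; each vibration holds zero-point energy even at absolute zero, and the product side carries more of that energy. Over 22,029 computed steps of every class in which two molecules become one (up to 28 non-hydrogen atoms), +4.5 kcal/mol is the median correction, and from +3.4 kcal/mol to +5.6 kcal/mol lie four in five; where no class is known, add 4.5 kcal/mol to the electronic reaction energy and keep a margin of 1.1 kcal/mol. That margin comes from the classes counted, most of them cycloadditions, and holds less often outside them. Set apart as this class, 719 counted steps show a median correction of +4.9 kcal/mol, with +4.1 kcal/mol to +5.6 kcal/mol for four in five; this step lies inside that range. The finer rule puts the reaction energy with zero-point energy of a further step of the class at its electronic reaction energy plus 4.9 kcal/mol, margin 0.8 kcal/mol, that range's farthest reach from its median; the two margins come from how far the corrections scatter; the error of the level itself is in neither. Here the rule by the count of molecules yields -48.6 kcal/mol and the calculation -47.7 kcal/mol: a gap of 0.9 kcal/mol, inside that rule's margin of 1.1 kcal/mol. By the class's median, -53.1 kcal/mol plus 4.9 kcal/mol, the estimate for this step is -48.2 kcal/mol: a gap of 0.5 kcal/mol to the computed -47.7 kcal/mol, inside the class's margin of 0.8 kcal/mol; the nearer estimate is the class's.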